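`CC(C)/[CH:3]=[S+:6]/[O-:8].C1CC([CH:4]=[CH2:7])C1>>CC(C)[C@@H:3]1[S:6][O:8][C@H:4](C2CCC2)[CH2:7]1`

`CC(C)/[CH:3]=[S+:6]/[O-:8].Fc1ccccc1[CH:4]=[CH2:7]>>CC(C)[C@@H:3]1[S:6][O:8][C@H:4](c2ccccc2F)[CH2:7]1`

One class holds both reactions shown: taken from left to right as drawn, either one is a 1,3-dipolar cycloaddition of a sulfine (a thiocarbonyl oxide) to an alkene.

In both the cyclobutyl member and the 2-fluorophenyl member, the same sulfine stands on the left-hand side: C3 bears an isopropyl group and a hydrogen and is double-bonded to S6, which carries a positive formal charge and is joined to O8, which carries a negative one. Beside it stands an alkene with the double bond C4-C7, in which C7 is a methylene end and C4 bears one hydrogen and the group that varies. The right-hand side of each member is one neutral molecule with a ring of five atoms, in the sequence C3, S6, O8, C4, C7. It has two bonds that the left-hand side lacks: C3-C7, between the sulfine carbon and the methylene end, and O8-C4, between the oxygen and the substituted alkene carbon. C3-S6 drops to a single bond, and so does C4-C7. The formal charges on S6 and O8 are gone.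

One group is changed. In the cyclobutyl member it is a ring of four saturated carbons, bound to C4 through one of them. In the 2-fluorophenyl member it is a benzene ring, bound to C4 through one carbon, with a fluorine on the adjacent ring carbon. On the left-hand side this group sits on the alkene carbon C4; on the right-hand side it sits on the same atom, by then a ring carbon bound to O8. It therefore stands directly on an atom whose bonds change. The fluorine lies further off, with two carbons between it and C4.

Both reaction energies are defined alike: the difference between the separate, relaxed molecules of the two sides, with the left-hand side subtracted; what is compared throughout is the electronic reaction energy in the gas phase; at neither level is a structure relaxed again: reactants and products stand as optimised at B3LYP-D3(BJ)/def2-SVP; lower means further towards the negative; at 1.0 kcal/mol or less apart, two reaction energies are too close to call.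

The cyclobutyl member has a reaction energy of -47.9 kcal/mol at B3LYP-D3(BJ)/def2-SVP, the 2-fluorophenyl member one of -44.4 kcal/mol; the two differ by 3.5 kcal/mol, with the cyclobutyl member the lower.

At ωB97M-V/def2-TZVP, -39.0 kcal/mol is computed as the reaction energy of the cyclobutyl member, -36.7 kcal/mol as that of the 2-fluorophenyl member; the cyclobutyl member's reaction energy is the lower of the two, by 2.3 kcal/mol.

Subtracting the cyclobutyl member's reaction energy from the 2-fluorophenyl member's gives the energy of a formal exchange: the 2-fluorophenyl member's reaction forwards, the cyclobutyl member's backwards.

The step from B3LYP-D3(BJ)/def2-SVP to ωB97M-V/def2-TZVP changes the reaction energy of the cyclobutyl member by +8.9 kcal/mol and that of the 2-fluorophenyl member by +7.7 kcal/mol; with its sign, the difference is +3.5 kcal/mol before and +2.3 kcal/mol after the change, 1.2 kcal/mol apart.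

For 480 pairs from 376 reactions of the class, the median shift of a reaction energy is 8.2 kcal/mol in size, the median change of a difference 0.8 kcal/mol; eight in ten differences change by 1.7 kcal/mol or less; a lower member can be named at B3LYP-D3(BJ)/def2-SVP in 374 pairs: at ωB97M-V/def2-TZVP the same member is lower in 318, the other in 3, and the call is too close in 53; this pair was itself counted.

For a pair of the class that was not counted, the difference at B3LYP-D3(BJ)/def2-SVP is kept as the estimate at ωB97M-V/def2-TZVP, with 1.7 kcal/mol either way covering eight cases out of ten; of the 374 ranked pairs the ranking survives in 318; single reaction energies are shifted at least twice as much, 8.2 kcal/mol against 0.8 kcal/mol in the median; agreement between the two settings is counted; the accuracy of either level is a separate matter.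

This pair's own difference changes by 1.2 kcal/mol between the two settings, within the rule's 1.7 kcal/mol; and the cyclobutyl member keeps the lower reaction energy from B3LYP-D3(BJ)/def2-SVP to ωB97M-V/def2-TZVP.

How often such an estimate holds was counted on some computed cases of the class; for further cases it may hold less often.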